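In `C[C:3](C)=[S+:8][O-:9].c1ccc(C[C:2]#[CH:7])nc1>>C[C:3]1(C)[S:8][O:9][C:2](Cc2ccccn2)=[CH:7]1` the bonds to be made are C3-C7 and O9-C2, and no bond has to be broken outright. The step drawn here, read from left to right, is a 1,3-dipolar cycloaddition of a sulfine (a thiocarbonyl oxide) to an alkyne. One reactant, `C[C:3](C)=[S+:8][O-:9]`, is the sulfine: C3 carries two methyl groups and is double-bonded to S8, and S8 carries O9. As drawn, S8 has a formal positive charge and O9 a formal negative charge. The other reactant, `[CH:7]#[C:2]Cc1ccccn1`, is a terminal alkyne: C7 is the end carbon and bears a hydrogen, C2 is triple-bonded to C7, and a methylene group links C2 to a pyridine ring at the carbon next to the ring nitrogen. The product, `C[C:3]1(C)[CH:7]=[C:2](Cc2ccccn2)[O:9][S:8]1`, is one neutral molecule with a five-membered ring, in which C3, S8, O9, C2 and C7 stand in that order. The sulfine brings three of the ring atoms, C3, S8 and O9, and the alkyne brings two, C2 and C7. C3-S8 drops to a single bond, and C7-C2 drops to a double bond. Neither formal charge remains on the product side. Electronic energies in the gas phase are used throughout; both levels are run on one set of geometries, from B3LYP-D3(BJ)/def2-SVP; a reaction energy is the difference between the separate, relaxed molecules of the two sides. From B3LYP-D3(BJ)/def2-SVP to B3LYP-D3(BJ)/def2-TZVP this step's reaction energy goes from -60.8 kcal/mol to -42.3 kcal/mol; the shift is +18.5 kcal/mol. Over 679 counted steps of this class, the shift has a median of +19.0 kcal/mol, eight of ten from +17.7 kcal/mol to +20.7 kcal/mol; this step, one of those counted, lies inside that span. As to a further step of the class, its reaction energy at B3LYP-D3(BJ)/def2-SVP plus 19.0 kcal/mol stands for the one at B3LYP-D3(BJ)/def2-TZVP; the margin is 1.7 kcal/mol, that span's farthest reach from its median; it is the shift's spread that the margin measures: how near either level comes to the true value is another matter. For this step the rule yields -60.8 kcal/mol plus 19.0 kcal/mol, that is -41.8 kcal/mol; the calculation at B3LYP-D3(BJ)/def2-TZVP has -42.3 kcal/mol, a gap of 0.5 kcal/mol, inside the margin.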